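What a forecaster had in hand for this case was limited: the two structures, the bonds that change, the level of theory, the medium and the question asked. No number of the calculation was in view, neither an energy nor a length nor a charge. The reaction as drawn is `C[N:4]([SiH3:8])[C:9](c1ccco1)=[O:1]>>C/[N:4]=[C:9](\c1ccco1)[O:1][SiH3:8]`. As drawn, from left to right, this step is a 1,3-shift of a silyl group from nitrogen to oxygen.

On the left, N4 carries three groups: a methyl group, the silyl group with Si8, and the carbonyl carbon C9. C9 bears the furan ring through one of its ring carbons and is double-bonded to O1. On the right, Si8 sits on O1, while N4 keeps its methyl group and is double-bonded to C9. Read off the drawing, Si8-N4 breaks and Si8-O1 forms. In the same step N4-C9 rises to a double bond and C9-O1 drops to a single bond. As drawn, neither the furan ring nor the methyl group gains or loses a bond.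

From these drawings the forecaster pictured a cyclic arrangement with silicon between nitrogen and oxygen. It reasoned that silicon would expand its coordination there, and mistakenly put the two heteroatoms in roughly apical positions of a trigonal bipyramid, although so small a ring holds them too close together for both to be apical. Silicon was thought to tolerate such an arrangement well, and the forecaster thought the shift accessible for that reason. The arrangement should still cost energy, since silicon would have to detach partly from nitrogen before oxygen could come close enough to bond. The forecaster judged that the furan ring would delocalize charge in either direction and lower the barrier mildly against a plain alkyl amide. It expected the methyl group on nitrogen to give slight help to the developing carbon-nitrogen double bond. The small silyl group should let oxygen approach freely. The forecaster argued that silicon would favour oxygen over nitrogen, and that the amide would give up some stabilization. It concluded that the transition state should be roughly symmetric in bond progress, with silicon roughly midway. The forecaster concluded with a figure for the barrier and a stretched length for each bond at silicon; it expected a central transition state.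

Now the calculated path. Barriers are counted from the minimum at the reactant end of the path; unless something else is named they are given in free energy (low modes after Grimme, 1 M), in the gas phase, at M06-2X/def2-TZVP//B3LYP-D3(BJ)/def2-SVP. The path has a single stage, and its saddle point carries a single imaginary frequency of 271i cm-1. For the step as a whole, the calculation gives a reaction energy of 1.1 kcal/mol in free energy (low modes after Grimme, 1 M) between the minima at the two ends of the path at M06-2X/def2-TZVP//B3LYP-D3(BJ)/def2-SVP in the gas phase. The climb to the saddle point comes out as a 10.5 kcal/mol barrier in free energy (low modes after Grimme, 1 M) above the minimum at the reactant end of the path at M06-2X/def2-TZVP//B3LYP-D3(BJ)/def2-SVP in the gas phase. The blind forecast of 24.0 kcal/mol for the barrier in free energy (low modes after Grimme, 1 M) above the minimum at the reactant end of the path at M06-2X/def2-TZVP//B3LYP-D3(BJ)/def2-SVP in the gas phase lies 13.5 kcal/mol over the calculated value.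

The geometry of the saddle point comes next, starting from the bond that breaks. The optimised reactant has an Si8-N4 distance of 1.80 Å at the reactant end of the path, and the saddle point has an Si8-N4 distance of 2.02 Å at the transition state. The forecast of 2.05 Å for Si8-N4 is 0.03 Å longer than the calculated value and counts as a hit. On the oxygen side, the product has an Si8-O1 distance of 1.72 Å at the product end of the path, and the saddle point shows an Si8-O1 distance of 1.92 Å at the transition state. The forecast of 1.95 Å for Si8-O1 is 0.03 Å longer than the calculated value and counts as a hit.

The electronic side of the same structure is the next concern. The charges are IAO charges and the bond orders are of Wiberg's kind, in the IAO basis, at B3LYP-D3(BJ)/def2-SVP. The saddle point has Si8-N4 with a bond order of 0.47 at the transition state and Si8-O1 with a bond order of 0.46. In the chain between nitrogen and oxygen it has N4-C9 with a bond order of 1.51 and C9-O1 with a bond order of 1.25. For the silicon atom, the calculation places 0.75 e on Si8 at the reactant end of the path and 0.78 e on Si8 at the transition state. For the nitrogen atom, it places -0.42 e on N4 at the reactant end of the path and -0.34 e on N4 at the transition state. For the oxygen atom, it places -0.50 e on O1 at the reactant end of the path and -0.54 e on O1 at the transition state.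

Then the motion that carries the system across the saddle point. Of the stretching of the two forming and breaking bonds in the imaginary mode, Si8-O1 makes up 53%, and of the stretching of the two forming and breaking bonds in the imaginary mode, Si8-N4 makes up 47%.

How far the two bonds have come is the remaining question. Si8-O1 has covered 59% of the way to its product bond order at the transition state, and Si8-N4 has covered 46% of the way to its product bond order. The two forming and breaking bonds have made 53% of their change in bond order on average, and the calculation assigns a synchronicity of 0.88 at the transition state. The blind forecast that the transition state would be central holds: this is a central transition state.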